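`CC(C)/[CH:7]=[S+:9]/[O-:5].Fc1cccc([C:1]#[CH:6])c1`

An isopropyl group sits on C7 and a fluorophenyl ring sits on C1 in the reaction as drawn: `CC(C)/[CH:7]=[S+:9]/[O-:5].Fc1cccc([C:1]#[CH:6])c1>>CC(C)[C@H:7]1[S:9][O:5][C:1](c2cccc(F)c2)=[CH:6]1`. C7 also carries one hydrogen, and so does C6, the end carbon of the alkyne. The fluorine stands meta to the alkyne on the phenyl ring.

Look at the left partner, `CC(C)/[CH:7]=[S+:9]/[O-:5]`, the way you look at any reagent before you weigh it out. C7 is double-bonded to S9, S9 bears a formal plus charge, and O5 on S9 bears a formal minus charge. That gives a chain of three atoms, C7, S9 and O5, with a carbon at one end and an oxygen at the other. The right partner, `[CH:6]#[C:1]c1cccc(F)c1`, brings two atoms, C1 and C6, joined by a triple bond. Three atoms plus two atoms is how a synthetic chemist draws a ring closure.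

The drawing says which end goes where: C7 meets C6, the carbon with the hydrogen, and O5 meets C1, the carbon with the aryl ring. The product, `CC(C)[C@@H:7]1[CH:6]=[C:1](c2cccc(F)c2)[O:5][S:9]1`, has a ring of five atoms, reading round as C7, S9, O5, C1 and C6. S9 sits between C7 and O5 with a single bond to each, and the formal charges are gone. C1 and C6 stay joined by a double bond. C7 has become a stereocentre, carrying hydrogen, the isopropyl group, S9 and C6. The reaction is drawn as one step, and at its saddle point the reacting atoms form a ring of five atoms.

How high is the barrier of this step?

Energies are electronic, at B3LYP-D3(BJ)/def2-SVP; the barrier is counted from the complex of the two partners; each number in a solvent rests on single points at the gas-phase geometries and is set against the gas phase; 0.5 kcal/mol or less counts as about the same. The calculation finds a barrier of 19.0 kcal/mol in the gas phase. The conductor-like model lowers the barrier by 0.2 kcal/mol in acetonitrile and leaves it unchanged to the tenth of a kcal/mol in toluene: both count as about the same as in the gas phase. C1 keeps its aryl ring and C7 its isopropyl group through the step. SMD lowers the barrier by 1.1 kcal/mol in acetonitrile and lowers it by 1.0 kcal/mol in toluene. The fluorine on the ring stands apart from the reacting atoms. For toluene SMD leaves the barrier 1.0 kcal/mol below the conductor-like model's, the larger of the two gaps between the models. Charges are IAO charges. The labelled atoms are C1 and C6 of the alkyne and C7, S9 and O5 of the other partner: C7-C6 and O5-C1 form, C7-S9 drops to a single bond, C6-C1 drops to a double bond, and S9-O5 is drawn single on both sides. The labelled atoms bear 0.32 e less charge, whatever its sign, at the transition state than at the reactant end of the path. In every 100 steps computed alike whose labelled atoms bear over 0.10 e less charge, signs aside, at the transition state, acetonitrile in the conductor-like model lowers the barrier in 31, raises it in 34 and leaves it about the same in 35: this step belongs to the 35 with about the same barrier; in SMD acetonitrile lowers this step's barrier. With the geometries unchanged, a better level, ωB97M-V/def2-TZVP, gives this step a gas-phase barrier of 26.8 kcal/mol.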